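What happens, bond by bond, when `C=C(C)CC(C)(C)C(C)N` comes apart, and how high is the climb?

Let us reason from the drawing for a while, with no numbers yet. Here is the step with its labels: `C[C:3](=[CH2:5])[CH2:7][C:9](C)(C)[CH:1](C)N>>C[C:3]([CH3:5])=[CH2:7].C[C:1](N)=[C:9](C)C`. Read the groups off it, atom by atom. C1 carries an amino group, a methyl group and the hydrogen H1, and it is bonded to C9. C9 has no hydrogen at all: it carries two methyl groups and is bonded to C7, a methylene carbon. C7 is bonded to C3, which carries a methyl group and a double bond to the methylene end C5. So the amino group sits right on one of the reacting carbons, and the alkene sits at the other end of the chain.

Now compare the two sides of the arrow. H1 goes from C1 to C5, so C1-H1 breaks and C5-H1 forms. C9-C7 breaks as well, and the chain comes apart into `[CH2:7]=[C:3](C)[CH3:5]` and `C[C:9](C)=[C:1](C)N`. C1-C9 rises to a double bond, C3-C7 rises to a double bond, and C5-C3 drops to a single bond. At the transition state the reacting atoms form a ring of six atoms: C5, C3, C7, C9, C1 and H1.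

What should one look for, then? The forecaster reasoned that a cyclic shift of six electrons would be allowed on heating and would pass through one transition state with no intermediate. The forecaster thought that the lone pair of the amino group would ease the departure of H1 from C1 and bring the barrier below that of a plain hydrocarbon. The forecaster reasoned that the heavily substituted C9 would give up C7 more easily and bring the barrier down further. The forecaster expected the hydrogen transfer to lead, with C1-H1 changing before C9-C7 and the nitrogen lone pair driving the motion. The forecaster judged that the transition state would be central because the bond to H1 and the loss of C9-C7 would both be partway along at that point.

Now follow the path from the reactant end. Two conventions come first: energies are given in electronic energy at B3LYP-D3(BJ)/def2-SVP in the gas phase, unless something else is named, and a barrier is counted from the minimum at the reactant end of the path, and bond orders are Wiberg bond orders in the IAO basis and charges are IAO charges.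

Keep your eye on three bonds, the forming C5-H1, the breaking C1-H1 and the breaking C9-C7, and stop at one point on the climb. At 25% of the stretch of the path in which the bonds change the electronic energy at B3LYP-D3(BJ)/def2-SVP in the gas phase is 32.9 kcal/mol above the minimum at the reactant end of the path, with C5-H1 at 1.75 Å (bond order 0.09), C1-H1 at 1.09 Å (0.83), C9-C7 at 1.88 Å (0.81). Keep those three distances in mind for later.

Where, then, does the top of the climb come? The transition state comes at 55% of the stretch of the path in which the bonds change. At that point the two bonds to H1 can be compared directly: C1-H1 and C5-H1 are about equally far along at the transition state. As for its place on the path, the blind forecast that the transition state would be central holds: judged by how far the bond changes have come, the transition state is central.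

How high is that top? The climb comes out as a barrier of 51.6 kcal/mol in electronic energy above the minimum at the reactant end of the path at B3LYP-D3(BJ)/def2-SVP in the gas phase. Right beside it stands a barrier of 59.8 kcal/mol in electronic energy above the minimum at the reactant end of the path at ωB97M-V/def2-TZVP//B3LYP-D3(BJ)/def2-SVP in the gas phase. The blind forecast of 47.0 kcal/mol for the barrier in electronic energy above the minimum at the reactant end of the path at B3LYP-D3(BJ)/def2-SVP in the gas phase came out 4.6 kcal/mol too low.

Do the bonds change together or one after the other? Take them one at a time. C1-H1 reaches half of its change at 54% of the stretch of the path in which the bonds change, and C9-C7 reaches half of its change at 54% of that stretch. C5-H1 reaches half of its change at 55% of that stretch. The sequence: the blind forecast that C1-H1 would change before C9-C7 along the path stays open: the calculation does not settle it. The forecast that the path would run in one stage holds: along the path the bonds change in one stage.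

Past the top, look again at the same three bonds at one more point. At 74% of the stretch of the path in which the bonds change the electronic energy at B3LYP-D3(BJ)/def2-SVP in the gas phase is 43.6 kcal/mol above the minimum at the reactant end of the path, with C5-H1 at 1.14 Å (bond order 0.82), C1-H1 at 1.77 Å (0.11), C9-C7 at 2.28 Å (0.19). The point at 74% of that stretch is not the path's end: its energy stands 33.3 kcal/mol above the minimum at the product end of the path. The step has a 10.3 kcal/mol reaction energy in electronic energy between the minima at the two ends of the path at B3LYP-D3(BJ)/def2-SVP in the gas phase.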